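`O=[C:6]=[CH:5]Cl.O=[C:4]=[CH:2]Cl`

Both reactions use the same partner, `O=C=CCl`: C6 is its carbon double-bonded to oxygen, and C5 is the neighbouring carbon, which carries chlorine and one hydrogen. Both also follow the same bond changes, shown here for the chloro member: `O=[C:6]=[CH:5]Cl.O=[C:4]=[CH:2]Cl>>O=[C:6]1[C@@H:5](Cl)[C:4](=O)[C@@H:2]1Cl`. C5-C4 forms and C6-C2 forms. C5-C6 drops to a single bond, and C2-C4 drops to a single bond. Each product is a four-membered ring with two carbonyl groups. In that ring C6 and C4 have no bond to each other: C5 and C2 stand between them.

The one change is in the second partner, where C4 is the carbon double-bonded to oxygen and C2 is its neighbour. The chloro member has chlorine on C2, `O=C=CCl`, which makes its two partners one and the same molecule. The isopropyl member has an isopropyl group there instead, `CC(C)[CH:2]=[C:4]=O`. C2 gains a bond in this step, and the new group therefore sits directly on a reacting atom.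

As someone who makes rings like these, I have three questions. What does this swap do to the barrier? Which new bond has come further at the transition state in each member? What charge sits on C2?

What follows is electronic energy at ωB97M-V/def2-TZVP on geometries from B3LYP-D3(BJ)/def2-SVP in the gas phase wherever nothing else is named, with each barrier counted from the separated molecules. In the calculation, going from the chloro member to the isopropyl member raises the barrier in electronic energy above the separated molecules at ωB97M-V/def2-TZVP//B3LYP-D3(BJ)/def2-SVP in the gas phase by 6.5 kcal/mol, from 15.5 kcal/mol to 22.0 kcal/mol.

Now to the transition states. By bond order is meant the Wiberg bond order in the IAO basis, by charge the IAO charge, at B3LYP-D3(BJ)/def2-SVP. How far along the path has each member come? The transition state is early in both members.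

The bond to ask about now is C6-C2, the one that ties the changed carbon into the ring. The other new bond, C5-C4, joins C5 of the unchanged partner to the carbonyl carbon next to C2. Which of these two has come further? C5-C4 is further along than C6-C2 at the transition state of the chloro member, and at the transition state of the isopropyl member, C5-C4 is further along than C6-C2.

Set side by side, the two members are about the same in the share of its change in bond order that C5-C4 has made, the share of its change in bond order that C6-C2 has made, the charge on C5, the charge on C6 and the charge on C4, all at the transition state. What about C2, the atom that carries the changed group? The computed charges give a direct comparison: the charge on C2 at the transition state of the isopropyl member, -0.31 e, is more positive than that at the transition state of the chloro member, -0.35 e.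

Where does the step end? Each member ends at its closed ring. For these ring products, the reaction energy in electronic energy between the separate, relaxed molecules of the two sides at ωB97M-V/def2-TZVP//B3LYP-D3(BJ)/def2-SVP in the gas phase for the chloro member, -32.5 kcal/mol, and that for the isopropyl member, -32.1 kcal/mol, are about the same.

A final look at the two barriers finds that the barrier in electronic energy above the separated molecules at B3LYP-D3(BJ)/def2-SVP in the gas phase for the chloro member, 11.0 kcal/mol, is lower than that for the isopropyl member, 17.3 kcal/mol.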